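`C([C@@H](C)[C@H:3](N)[C:5](=[O:6])[N:2]1[CH2:1]C[C@H]([CH2:4]1)OC(=O)c1ccccc1)C`

Watch the C5-N2 bond: that is the part that moves, with the whole pyrrolidine ring swinging around it against the acyl side.

`C([C@@H](C)[C@H:3](N)[C:5](=[O:6])[N:2]1[CH2:1]C[C@H]([CH2:4]1)OC(=O)c1ccccc1)C`

The carbonyl carbon C5 holds O6 and C3, and C3 carries a free amine and a sec-butyl group. N2 sits in the ring between the methylene carbons C1 and C4, and a benzoate ester hangs off the ring carbon next to C4. No bond forms or breaks: this is a rotation about the carbon-nitrogen bond of a tertiary amide. In the form it leaves C4 stands on the side of O6, and in the form it reaches C1 does. Both geometries and energies were obtained with OrbMol v2, a neural network potential.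

The forecaster started from the drawing alone and took C5-N2 for a true amide link, so the barrier had to be mainly the cost of breaking the donation of the N2 lone pair into the carbonyl. The ring nitrogen looked like a good donor that began almost planar, which pointed to a fairly stiff amide in the gas phase. Two features on the acyl side then seemed to pull the cost down. C3, carrying the branched sec-butyl group and the amine, pressed against the ring methylene opposite O6, and that strain lifted the starting minimum and eased once the ring turned perpendicular. At the saddle N2 would pyramidalize and its lone pair would lie in the carbonyl plane, where an amine hydrogen could reach it, while the start had only a weak contact between the amine and O6 to lose. The benzoate looked too remote to do more than change the pucker, and C1 and C4 seemed almost equivalent, so the two directions of travel should differ only slightly. The forecaster therefore committed to a barrier somewhat under the plain amide value, with C5-N2 stretching as resonance was lost and C5-O6 shortening slightly.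

On to the calculation. The scale is gas-phase electronic energy, from the starting minimum, save where noted. The search turned up a 12.4 kcal/mol barrier in electronic energy. One initial conformer stands behind the barrier. Next to it in the notes goes 12.3 kcal/mol as the free energy of activation at 298 K (Grimme's treatment of low modes). For the barrier in electronic energy the guess was 16.5 kcal/mol, 4.1 kcal/mol too high.

C5-N2 is 1.36 Å in the form it leaves, 1.45 Å in the transition structure and 1.36 Å in the form it reaches. On the axis at the saddle point the forecaster said 1.44 Å, which is 0.01 Å too short. The sum of the three bond angles at N2 goes from 360° in the form it leaves to about 330° at the saddle point and to 360° in the form it reaches. C5-O6 is 1.22 Å in the form it leaves, 1.20 Å in the transition structure and 1.22 Å in the form it reaches; C5-C3 is 1.53 Å in the form it leaves, 1.52 Å at the saddle point and 1.53 Å in the form it reaches.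

The torsion O6-C5-N2-C1 moves from about 175° in the form it leaves to 56° at the transition state and to about 0° in the form it reaches; the torsion angle O6-C5-N2-C4 is about 0° in the form it leaves, -61° in the transition state and about 180° in the form it reaches. At the saddle point C4 and C1 straddle the carbonyl plane and lean toward O6. The potential mimics ωB97M-V with def2-TZVPD. The end minus the start is 0.4 kcal/mol in electronic energy, too little to call one the lower, and in free energy at 298 K the end lies at 0.5 kcal/mol against the start. Just one of the two paths over the top was computed.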